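Which bonds have to be made and which broken, named by their atom labels, in `CC(=O)[CH:3]=[N+:5]=[N-:8].CCO[C:4](C)=[CH2:1]>>CCO[C@@:4]1(C)[N:8]=[N:5][C@H:3](C(C)=O)[CH2:1]1`? The step drawn here, read from left to right, is a 1,3-dipolar cycloaddition of a diazo compound to an alkene. Two bonds form: C3-C1 and N8-C4. No bond breaks outright. C3-N5 drops to a single bond, and C1-C4 drops to a single bond. N5 and N8 are joined by a double bond in the drawing of the reactant and again in the drawing of the product.

The first molecule, `CC(=O)[CH:3]=[N+:5]=[N-:8]`, is a diazo ketone. An acetyl group sits on C3, which also carries one hydrogen and is double-bonded to N5. N5 is the middle atom of the chain C3, N5, N8 and bears a formal positive charge. N8 is the end of that chain, with a formal negative charge and no substituent.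

The second molecule, `[CH2:1]=[C:4](C)OCC`, is an enol ether. Its double bond joins C1 and C4. C1 is a methylene end with two hydrogens. C4 carries a methyl group and the oxygen of an ethoxy group. In the drawing, C3 pairs with the methylene end C1, and the end nitrogen N8 pairs with the substituted carbon C4.

The product is a neutral five-membered ring made of C3, N5, N8, C4 and C1, with no formal charges left. C3 keeps its hydrogen and acetyl group, C4 keeps its methyl and ethoxy groups, and both are drawn as stereocentres.

Barriers from the separated molecules, in electronic energy, in the gas phase, on geometries optimised at B3LYP-D3(BJ)/def2-SVP. Between B3LYP-D3(BJ)/def2-SVP and ωB97M-V/def2-TZVP this step's barrier moves by +5.1 kcal/mol: from 22.0 kcal/mol to 27.1 kcal/mol. In its class, 633 steps computed alike, the same change comes to +4.0 kcal/mol in the median and to between +3.2 kcal/mol and +5.8 kcal/mol in eight of ten: this step lies inside that span. For a next step of this class computed alike: add the class's median to the barrier at B3LYP-D3(BJ)/def2-SVP and allow for 1.8 kcal/mol: so near the sum came to the barrier at ωB97M-V/def2-TZVP in eight of ten or more of these steps. For this step the sum is 26.0 kcal/mol and the barrier at ωB97M-V/def2-TZVP 27.1 kcal/mol: 1.1 kcal/mol apart, within the allowance.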